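At the reactant end of the path stand two molecules, the alkyne `CC(C)C[C:8]#[CH:1]` and the sulfenic acid `C[S:9][OH:3]`. The alkyne ends in a triple bond between C8 and C1: C1 is the terminal carbon and carries its own hydrogen, while C8 carries the isobutyl chain. In the sulfenic acid, a methyl group stands on S9, S9 is joined to O3, and O3 carries H3; the other hydrogens of this molecule are those of the methyl group. Written out with labels on the reacting atoms, the reaction runs `CC(C)C[C:8]#[CH:1].C[S:9][OH:3]>>CC(C)C/[CH:8]=[CH:1]/[S@@:9](C)=[O:3]`. As drawn, from left to right, this step is a syn addition of a sulfenic acid to an alkyne over five centres, giving the vinyl sulfoxide.

Reading the two sides against each other gives the bookkeeping. Two bonds form, C8-H3 and C1-S9, and one breaks, O3-H3. C8-C1 drops to a double bond, and S9-O3 rises to a double bond. So H3 leaves O3 and ends on C8, the carbon that bears the isobutyl chain, and S9 ends on C1, the terminal carbon. In the drawn product, C1 carries S9 and its own hydrogen, C8 carries the former H3 and the isobutyl chain, and S9 carries the methyl group and O3. The product contains every atom of both molecules. What the drawing leaves open is how high the path climbs, where along it the transition state lies, and how the three bonds keep time with one another.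

Two conventions apply from here on. The bond orders are of Wiberg's kind, in the IAO basis. What follows is electronic energy at B3LYP-D3(BJ)/def2-SVP in the gas phase, with each barrier counted from the complex of the two partners, wherever nothing else is named.

The bonds to look at are C8-H3, C1-S9 and O3-H3. At 3% of the stretch of the path in which the bonds change, the electronic energy at B3LYP-D3(BJ)/def2-SVP in the gas phase is 9.2 kcal/mol above the complex of the two partners, with C8-H3 at 1.95 Å (bond order 0.06), C1-S9 at 2.83 Å (0.07), O3-H3 at 0.99 Å (0.80).

Where does the transition state lie? The transition state comes at 50% of the stretch of the path in which the bonds change. How far have the bond changes come there? Judged by how far the bond changes have come at the transition state, 41% on average (under 40% early, over 60% late), the transition state is central; the per cent of the stretch says where it lies on the way, which is another measure. And how high does the path reach? The calculation gives a barrier of 19.4 kcal/mol in electronic energy above the complex of the two partners at B3LYP-D3(BJ)/def2-SVP in the gas phase. Beside it stands a barrier of 22.3 kcal/mol in electronic energy above the complex of the two partners at ωB97M-V/def2-TZVP//B3LYP-D3(BJ)/def2-SVP in the gas phase.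

Do O3-H3 and C8-H3 change together, or one after the other? Along the path O3-H3 and C8-H3 change together. At the transition state itself, O3-H3 and C8-H3 are about equally far along at the transition state. Along the path the bonds change in one stage. At what point of the stretch does each of the three bonds pass the middle of its change? C8-H3 reaches half of its change at 52% of the stretch of the path in which the bonds change; O3-H3 reaches half of its change at 52% of that stretch; C1-S9 reaches half of its change at 51% of that stretch.

Now the same three bonds again, at the other edge of the stretch. At 99% of the stretch of the path in which the bonds change, the electronic energy at B3LYP-D3(BJ)/def2-SVP in the gas phase is 6.5 kcal/mol below the complex of the two partners, with C8-H3 at 1.10 Å (bond order 0.86), C1-S9 at 1.88 Å (0.83), O3-H3 at 1.89 Å (0.06). The path goes on beyond the point at 99% of that stretch: the energy there is still 8.7 kcal/mol above the minimum at the product end of the path. The path as a whole has a reaction energy that comes to -15.2 kcal/mol in electronic energy between the minima at the two ends of the path at B3LYP-D3(BJ)/def2-SVP in the gas phase. A basis as small as def2-SVP describes oxidised sulfur poorly. With the geometries unchanged, a better level, ωB97M-V/def2-TZVP, gives this step a reaction energy of -22.8 kcal/mol.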